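What can anyone know before a calculation? Only the structures: `Cl[C:2]1=[CH:5]C[CH:4]=[CH:1]1.CCC/[CH:8]=[N:6]/C>>CCC[C@H:8]1[C@H:5]2C[C@H:4]([CH:1]=[C:2]2Cl)[N:6]1C`. The forecaster's first thought was that the carbon-nitrogen double bond would make a weak component. The step drawn here, read from left to right, is a hetero-Diels-Alder reaction of a diene with a heterodienophile. Partner A is `Cl[C:2]1=[CH:5]C[CH:4]=[CH:1]1`, which bears C1, C2, C4 and C5, and partner B is `CCC/[CH:8]=[N:6]/C`, which bears N6 and C8. C2 bears the chlorine, C8 the propyl chain and N6 the methyl group. Two bonds form, C5-C8 and C4-N6. C8-N6 drops to a single bond. C2-C1 rises to a double bond, while C5-C2 and C1-C4 drop to single bonds.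

How high, then, should the climb be? The forecaster reasoned that the double bond of partner B would carry no electron-withdrawing activation. It reasoned that no acid would be there to polarize it. The chlorine on C2 was expected to do little for a normal-demand process. The forecaster expected a barrier above that of a parent carbon-only case.

How tight should each new bond be at the saddle point? The forecaster reasoned that C8 would be the electrophilic end of the double bond. It reasoned that N6 would be a poorer acceptor, and that C5 would therefore approach C8 more closely than C4 would approach N6. Where on the path should the transition state stand? The forecaster reasoned that a ring closure with a reasonable energy gain and a poor dienophile would place it roughly midway between reactants and product.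

Each of those questions now needs a number. Does one saddle point connect the two sides? The path runs in one stage. A height needs its terms fixed: energies are given in electronic energy at ωB97X-D/def2-TZVP//B3LYP-D3(BJ)/def2-SVP in the gas phase and a barrier is counted from the separated molecules, unless something else is named. How much does the height vary with the method? With the saddle point and the minima on both sides kept as optimised at B3LYP-D3(BJ)/def2-SVP, the barrier in electronic energy above the separated molecules in the gas phase comes to 19.1 kcal/mol at B3LYP-D3(BJ)/def2-SVP, 20.2 kcal/mol at M06-2X/6-31G(d), 23.4 kcal/mol at ωB97M-V/def2-TZVP, 22.1 kcal/mol at ωB97X-D/def2-SVP and 25.4 kcal/mol at ωB97X-D/def2-TZVP. The blind forecast of 27.0 kcal/mol for the barrier in electronic energy above the separated molecules at ωB97X-D/def2-TZVP//B3LYP-D3(BJ)/def2-SVP in the gas phase turned out 1.6 kcal/mol too high, which counts as a hit. And what lies beyond the saddle point? Over the whole step the calculation has a reaction energy that comes to -17.7 kcal/mol in electronic energy between the separate, relaxed molecules of the two sides at ωB97X-D/def2-TZVP//B3LYP-D3(BJ)/def2-SVP in the gas phase.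

Next comes the geometry, one bond at a time. The optimised saddle point has a C5-C8 distance of 2.08 Å at the transition state. The forecast of 2.18 Å for C5-C8 turned out 0.10 Å too long, which counts as a hit. For the bond to nitrogen, the same structure has a C4-N6 distance of 2.14 Å. The forecast of 2.38 Å for C4-N6 turned out 0.24 Å too long. What do these distances have to be set against? The path ends with a C5-C8 distance of 1.57 Å at the product end of the path and a C4-N6 distance of 1.49 Å.

A distance is one measure of a bond; what does the bonding itself say? The charges are IAO charges and the bond orders are of Wiberg's kind, in the IAO basis, at B3LYP-D3(BJ)/def2-SVP. The forming bonds show a bond order of 0.45 for C5-C8 at the transition state and a bond order of 0.38 for C4-N6. Within partner A the calculation has a bond order of 1.40 for C2-C1, a bond order of 1.35 for C5-C2 and a bond order of 1.41 for C1-C4. Partner B shows a bond order of 1.44 for C8-N6. How much charge has crossed between the two molecules? Partner A has given up 0.10 e of charge at the transition state, and partner B has taken up 0.10 e of charge at the transition state. And the frontier orbitals of the separate molecules? The gap from the HOMO of partner A to the LUMO of partner B at B3LYP-D3(BJ)/def2-SVP, 6.3 eV, is larger than the gap from the HOMO of partner B to the LUMO of partner A at B3LYP-D3(BJ)/def2-SVP, 5.8 eV.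

How much of the change has happened at the saddle point? C5-C8 has covered 47% of the way to its product bond order at the transition state, and C4-N6 has covered 39% of the way to its product bond order. On average the two forming bonds stand at 43% of their change in bond order. The same structure carries a synchronicity of 0.91 at the transition state. The blind forecast that the transition state would be central holds: this is a central transition state.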